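Take the drawing with me and start with the groups around the reacting atoms: `COC(OC)/[C:2](=[N:8]\C)[C:5](C)=[N+:7]=[N-:9]>>COC(OC)[c:2]1[n:8](C)[n:9][n:7][c:5]1C`. As drawn, from left to right, this step is a ring closure of an alpha-diazoimine to a 1,2,3-triazole. What sits on C2? You find a dimethoxymethyl group, a carbon bearing one hydrogen and two methoxy groups, and C2 is double-bonded to N8 and single-bonded to C5. And on N8? One methyl group. C5 bears a methyl group too, and it is the carbon end of the diazo unit: C5 is double-bonded to N7, and N7 is double-bonded to N9. Where are the formal charges? N7 carries a plus and N9 a minus. The reactant is an open chain in which the imine carbon C2 and the diazo carbon C5 are neighbours. What is the product? It is a molecule with a five-membered ring of two carbons and three adjacent nitrogens, drawn with no formal charges. Which bond is new? N8-N9 forms and closes the ring. Which bond is gone? None: the drawing breaks no bond between two atoms. Write the ring with alternating bonds, and N8-C2 and C5-N7 each drop to a single bond while C2-C5 rises to a double bond. The geometries come from B3LYP-D3(BJ)/def2-SVP and stay the same at both levels; all energies are electronic energies in the gas phase; each reaction energy is taken between the reactant and the product, each at its lowest located minimum. This step's reaction energy is -28.9 kcal/mol at B3LYP-D3(BJ)/def2-SVP and -33.0 kcal/mol at ωB97M-V/def2-TZVP; that is a shift of -4.1 kcal/mol. Within the class, over 92 counted steps, the shift has its median at -4.5 kcal/mol; -5.7 kcal/mol to -3.9 kcal/mol holds eight of ten; among those counted, this step lies inside that span. For a further step in this class, take 4.5 kcal/mol off the value at B3LYP-D3(BJ)/def2-SVP, and the result estimates that step's reaction energy at ωB97M-V/def2-TZVP; 1.2 kcal/mol is the margin, as far as that span reaches from the median; such a margin covers the move from one level to the other and says nothing of the error left at the second. For this step the rule yields -28.9 kcal/mol less 4.5 kcal/mol, that is -33.4 kcal/mol; the calculation at ωB97M-V/def2-TZVP has -33.0 kcal/mol, a gap of 0.4 kcal/mol, inside the margin.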